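`CC(=O)[C:9]#[N+:2][O-:5].CCOC(=O)[C:8]#[CH:6]`

An acetyl group sits on C9 and an ethyl ester group sits on C8 in the reaction `CC(=O)[C:9]#[N+:2][O-:5].CCOC(=O)[C:8]#[CH:6]>>CCOC(=O)[c:8]1[c:9](C(C)=O)[n:2][o:5][cH:6]1`. As drawn, from left to right, this step is a 1,3-dipolar cycloaddition of a nitrile oxide to an alkyne.

Take the nitrile oxide `CC(=O)[C:9]#[N+:2][O-:5]` from the acetyl end. The ketone carbon of the acetyl group is bonded directly to C9, and C9 carries nothing else beside its triple bond to N2. N2 holds a formal positive charge and is bonded to O5, which holds a formal negative charge. That makes a chain of three atoms, C9, N2 and O5, with a carbon at one end and an oxygen at the other.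

The alkyne `[CH:6]#[C:8]C(=O)OCC` has two ends that differ. C6 is the bare end, with one hydrogen on it beside its triple bond to C8. C8 bears the carbonyl carbon of the ester, and the ethoxy oxygen with its ethyl group stands on that carbonyl. Each molecule is neutral overall, and neither has a ring.

Two bonds form between the molecules, and the labels say which end meets which: C9 forms a new bond to C8, and O5 forms a new bond to C6. The carbon end of the nitrile oxide thus meets the ester-bearing carbon of the alkyne, and the oxygen end meets the carbon with the hydrogen. C9-N2 and C8-C6, both triple bonds as drawn, stand as ring bonds in the product. That product, `CCOC(=O)[c:8]1[cH:6][o:5][n:2][c:9]1C(C)=O`, has a new isoxazole ring of five atoms and no formal charges, with the acetyl and ester groups on neighbouring ring carbons and the hydrogen on C6.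

Counted from the separated molecules: electronic energies, gas phase, geometries from B3LYP-D3(BJ)/def2-SVP throughout. From B3LYP-D3(BJ)/def2-SVP to ωB97M-V/def2-TZVP this step's barrier goes from 5.8 kcal/mol to 9.8 kcal/mol: by +4.0 kcal/mol. Over 111 steps of the class, computed alike, that change has a median of +4.4 kcal/mol; its middle eight tenths run from +3.4 kcal/mol to +6.1 kcal/mol: this step lies inside that span. In eight of ten or more of these steps the class's median, added to the barrier at B3LYP-D3(BJ)/def2-SVP, gave the barrier at ωB97M-V/def2-TZVP to within 1.7 kcal/mol: on a next step of the class computed alike allow for that much. For this step too the sum came within the allowance: 10.2 kcal/mol, 0.4 kcal/mol from its barrier at ωB97M-V/def2-TZVP; with nothing added the two barriers lie 4.0 kcal/mol apart; this step is one of the 111 steps counted.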